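The forecaster saw the structures and the bonds that change. It saw the level and the medium as well. It saw no number of the calculation. I start where it started.

Here is the reaction: `C[CH:1](C)[CH:4](N)[NH:6]O.[O:2]=[CH2:7]>>C[CH:1](C)[CH2:7][OH:2].N/[CH:4]=[N:6]\O`. Partner A is `C[CH:1](C)[CH:4](N)[NH:6]O`, which bears C1, H6, C4 and N6, and partner B is `[CH2:7]=[O:2]`, which bears O2 and C7.

I read the drawing. C1 is the central carbon of the isopropyl group, and it is bonded to C4. C4 also bears an amino group and N6. N6 bears H6 and a hydroxy group. Partner B is just O2 double-bonded to C7, with two hydrogens on C7. Two bonds must form: C1-C7 and O2-H6. Two must break: C1-C4 and H6-N6. C4-N6 rises to a double bond. C7-O2 drops to a single bond.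

The forecaster pictured these six atoms reorganizing in one cyclic motion. The forecaster reasoned that an alkyl carbon moving between two carbons is poorly directional. It reasoned that no lone pair or pi system on C1 would assist. That alone should push the barrier above the range of a cyclic hydrogen transfer. The groups on C4 and the polar carbonyl of partner B should compensate only in part. The forecaster judged the step to be roughly thermoneutral. With a heavy atom moving, such a step should have a central transition state. It expected H6 to be roughly shared between N6 and O2. It expected H6 to stand slightly closer to O2, since the oxygen-hydrogen bond should be the stronger. From all this it guessed one barrier and one length for each bond to H6.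

Now the calculation, one item at a time. The height of the climb is my first question. Energies are given in electronic energy at ωB97M-V/def2-TZVP//B3LYP-D3(BJ)/def2-SVP in the gas phase, unless something else is named, and a barrier is counted from the separated molecules. The calculation gives a barrier of 63.6 kcal/mol in electronic energy above the separated molecules at ωB97M-V/def2-TZVP//B3LYP-D3(BJ)/def2-SVP in the gas phase. The blind forecast of 45.0 kcal/mol for the barrier in electronic energy above the separated molecules at ωB97M-V/def2-TZVP//B3LYP-D3(BJ)/def2-SVP in the gas phase lies 18.6 kcal/mol under the calculated value.

Now I look at H6 and its new partner. For O2-H6 I note an O2-H6 distance of 0.98 Å at the product end of the path and an O2-H6 distance of 1.62 Å at the transition state. The forecast of 1.20 Å for O2-H6 is 0.42 Å shorter than the calculated value.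

I turn to the bond that H6 leaves. H6-N6 shows an H6-N6 distance of 1.02 Å at the reactant end of the path and an H6-N6 distance of 1.06 Å at the transition state. The forecast of 1.30 Å for H6-N6 is 0.24 Å longer than the calculated value.

The carbon bonds are next. C1-C4 has a C1-C4 distance of 1.56 Å at the reactant end of the path and a C1-C4 distance of 2.38 Å at the transition state. The new bond has a C1-C7 distance of 2.31 Å and a C1-C7 distance of 1.53 Å at the product end of the path.

I need one more measure. Bond orders are Wiberg bond orders in the IAO basis and charges are IAO charges, at B3LYP-D3(BJ)/def2-SVP. How far has each bond come? The computed structure has C1-C7 with a bond order of 0.34 at the transition state and C1-C4 with a bond order of 0.34. The pair around H6 has H6-N6 with a bond order of 0.75 and O2-H6 with a bond order of 0.13. The remaining pair stands at C4-N6 with a bond order of 1.27 and C7-O2 with a bond order of 1.60.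

Counted as progress, C1-C4 has made 64% of its change in bond order, and C1-C7 has made 34% of its change in bond order. For the hydrogen, H6-N6 has made 17% of its change in bond order, and O2-H6 has made 14% of its change in bond order. Along the path H6-N6 lags behind C1-C4. I check the charge as well. Partner A has given up 0.25 e of charge at the transition state, and partner B has taken up 0.25 e of charge at the transition state. The four forming and breaking bonds have made 32% of their change in bond order on average at the transition state. Along the path the bonds change in one stage. The blind forecast that the transition state would be central does not hold: this is an early transition state.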